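How high is the barrier when `O=[C:6]=[CH:1]F` meets `C[Si](C)(C)CC[CH:9]=[O:3]`, and how far does that number differ from one level of theory to the next?

Let us start with the bonds, since every number belongs to them. Two bonds have to form: C1-C9 forms between the two molecules, and C6-O3 forms between them as well. Two existing bonds stay in place with a reduced order: C1-C6 drops to a single bond, and C9-O3 drops to a single bond. Look at the labelled partners, `O=[C:6]=[CH:1]F` and `C[Si](C)(C)CC[CH:9]=[O:3]`. C1 carries the fluorine and is doubly bonded to C6, and C6 carries a doubly bonded oxygen of its own. C9 is the carbon of the aldehyde group and O3 is its oxygen. At the other end of that chain stands the silicon with its three methyl groups. In the product, `C[Si](C)(C)CC[C@@H:9]1[O:3][C:6](=O)[C@H:1]1F`, the atoms C9, C1, C6 and O3 make up a four-membered ring.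

The saddle point and the minima on both sides were optimised at B3LYP-D3(BJ)/def2-SVP. Each of the other levels is a single point on those structures. Two questions are open. How high is the barrier at the level of the geometry? And what does each of the other levels give for the same saddle point?

Take the level of the geometry to begin with. The level is B3LYP-D3(BJ)/def2-SVP in the gas phase and the energies are given in electronic energy, unless something else is named; a barrier is counted from the separated molecules. For the saddle point, the calculation has a barrier in electronic energy above the separated molecules at B3LYP-D3(BJ)/def2-SVP in the gas phase that comes to 7.1 kcal/mol. The step as a whole comes with a reaction energy of -44.6 kcal/mol in electronic energy between the separate, relaxed molecules of the two sides at B3LYP-D3(BJ)/def2-SVP in the gas phase.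

Now we move to the single points, beginning with M06-2X/6-311+G(d,p). Here the saddle point stands at a barrier in electronic energy above the separated molecules at M06-2X/6-311+G(d,p)//B3LYP-D3(BJ)/def2-SVP in the gas phase that comes to 11.7 kcal/mol. In terms of the shift, going from B3LYP-D3(BJ)/def2-SVP to M06-2X/6-311+G(d,p)//B3LYP-D3(BJ)/def2-SVP, in electronic energy in the gas phase, raises the barrier, counted from the separated molecules, by 4.6 kcal/mol. The step as a whole now has a reaction energy of -45.1 kcal/mol in electronic energy between the separate, relaxed molecules of the two sides at M06-2X/6-311+G(d,p)//B3LYP-D3(BJ)/def2-SVP in the gas phase.

Then change the basis set and keep the functional, which brings us to M06-2X/def2-TZVP. The saddle point now has a barrier in electronic energy above the separated molecules at M06-2X/def2-TZVP//B3LYP-D3(BJ)/def2-SVP in the gas phase that comes to 11.4 kcal/mol. Set against the starting level, going from B3LYP-D3(BJ)/def2-SVP to M06-2X/def2-TZVP//B3LYP-D3(BJ)/def2-SVP, in electronic energy in the gas phase, raises the barrier, counted from the separated molecules, by 4.3 kcal/mol. For the two sides of the step we find a reaction energy of -45.1 kcal/mol in electronic energy between the separate, relaxed molecules of the two sides at M06-2X/def2-TZVP//B3LYP-D3(BJ)/def2-SVP in the gas phase.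

Finally, keep that basis set and change the functional. The saddle point now has a barrier in electronic energy above the separated molecules at ωB97X-D/def2-TZVP//B3LYP-D3(BJ)/def2-SVP in the gas phase that comes to 11.2 kcal/mol. Set against the starting level once more, going from B3LYP-D3(BJ)/def2-SVP to ωB97X-D/def2-TZVP//B3LYP-D3(BJ)/def2-SVP, in electronic energy in the gas phase, raises the barrier, counted from the separated molecules, by 4.1 kcal/mol. The two sides of the step are now separated by a reaction energy of -45.9 kcal/mol in electronic energy between the separate, relaxed molecules of the two sides at ωB97X-D/def2-TZVP//B3LYP-D3(BJ)/def2-SVP in the gas phase.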